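What the forecaster could see were the drawn structures, the bonds that change and what was asked; every number of the calculation lay outside its view. The reaction on the page is `COC(=O)[C@]1(SC)C[C@@:1]2(C)[N:8]=[CH:7][C@@H:6]1[N:3]=[N:2]2>>COC(=O)[C@]1(SC)C[C:1](C)=[N:8][CH:7]=[CH:6]1.[N:3]#[N:2]`. As drawn, from left to right, this step is a retro-Diels-Alder loss of dinitrogen from the bicyclic adduct of an azine and an alkene.

The reactant is bicyclic, with C1 and C6 as its bridgeheads. Three bridges of two atoms join them: N2 and N3, double-bonded to each other; N8 and C7, also double-bonded to each other; and a methylene group attached to a quaternary carbon that carries an ester group and a methylthio group. C1 bears a methyl group and C6 a hydrogen. The bonds C1-N2 and N3-C6 break, dinitrogen leaves, and the remaining skeleton is drawn as one ring in which C1 is double-bonded to N8 and C6 to C7, while C7-N8 drops to a single bond. The open questions at this point are how high the barrier stands, where the saddle point lies on the path, and how long the two breaking bonds are there.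

The forecaster argued that the new nitrogen-nitrogen triple bond and the gain of conjugation would release a great deal of energy. It reasoned that such a driving force should place the transition state early. The forecaster concluded that the same driving force should fix the height of the barrier. The forecaster reasoned that electron deficiency developing at C1 would be eased by the methyl group and by delocalisation toward N8. C6 was expected to gain less from early cleavage. The forecaster concluded that C1-N2 would be considerably more stretched than N3-C6 at the transition state. In an early transition state both distances would stay short of full separation.

For the energetics, energies are given in electronic energy at ωB97M-V/def2-TZVP//B3LYP-D3(BJ)/def2-SVP in the gas phase, unless something else is named, and a barrier is counted from the reactant at its lowest located minimum. The overall step comes first, and the calculation arrives at a reaction energy in electronic energy between the separate, relaxed molecules of the two sides at ωB97M-V/def2-TZVP//B3LYP-D3(BJ)/def2-SVP in the gas phase that comes to -37.5 kcal/mol. The height of the barrier is the next matter. With the saddle point and the minima on both sides kept as optimised at B3LYP-D3(BJ)/def2-SVP, the barrier in electronic energy above the reactant at its lowest located minimum in the gas phase comes to 8.0 kcal/mol at B3LYP-D3(BJ)/def2-SVP, 9.6 kcal/mol at M06-2X/6-311+G(d,p), 10.0 kcal/mol at PBE0-D3(BJ)/def2-TZVP, 12.2 kcal/mol at ωB97X-D/def2-SVP and 10.9 kcal/mol at ωB97M-V/def2-TZVP. The blind forecast of 22.0 kcal/mol for the barrier in electronic energy above the reactant at its lowest located minimum at ωB97M-V/def2-TZVP//B3LYP-D3(BJ)/def2-SVP in the gas phase lies 11.1 kcal/mol over the calculated value.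

Geometry comes next. The optimised structures place C1-N2 at 1.52 Å at the reactant end of the path and C1-N2 at 1.77 Å at the transition state. The forecast of 2.25 Å for C1-N2 is 0.48 Å longer than the calculated value. Turning to the bond at C6, the computed path has N3-C6 at 1.51 Å at the reactant end of the path and N3-C6 at 1.83 Å at the transition state. The forecast of 2.00 Å for N3-C6 is 0.17 Å longer than the calculated value. Set side by side, N3-C6 at the transition state, 1.83 Å, is longer than C1-N2, 1.77 Å. The forecast that C1-N2 would be considerably more stretched than N3-C6 does not hold.

The lengths leave open how far each bond has changed in electronic terms, and for that question the bond orders are of Wiberg's kind, in the IAO basis and the charges are IAO charges, at B3LYP-D3(BJ)/def2-SVP. The two breaking bonds show a bond order of 0.61 for C1-N2 at the transition state and a bond order of 0.58 for N3-C6. Within the departing nitrogen pair the saddle point has a bond order of 2.30 for N2-N3. The remaining skeleton carries a bond order of 1.21 for C1-N8, a bond order of 1.22 for C6-C7 and a bond order of 1.61 for C7-N8. Expressed as progress, C1-N2 has made 34% of its change in bond order, and N3-C6 has made 38% of its change in bond order. On the relation between the two, N3-C6 and C1-N2 are about equally far along at the transition state, and the path runs in one stage. On average the two breaking bonds stand at 36% of their change in bond order at the transition state. The blind forecast that the transition state would be early holds: the saddle point is early.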